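In `[OH+]=C([C:5](Cl)=[CH2:4])/[CH:9]=[CH:8]/Cl>>OC1=[CH:9][C@@H:8](Cl)[CH2:4][C+:5]1Cl` the bond to be made is C4-C8, and the double bonds that end as single bonds are C4-C5, C9-C8 and the carbon-oxygen bond. The step drawn here, read from left to right, is a Nazarov cyclisation. The reactant `[CH2:4]=[C:5](Cl)C(=[OH+])/[CH:9]=[CH:8]/Cl` is a protonated ketone, with one oxygen on its central carbon; that oxygen bears a hydrogen and the formal positive charge, and a double bond joins it to the central carbon. Two alkenyl arms stand on the central carbon. One arm begins at C5, which bears a chlorine and is doubly bonded to the terminal methylene carbon C4. The other begins at C9, which bears a hydrogen and is doubly bonded to C8. C8 carries a hydrogen and a chlorine, and the chlorine is drawn trans to the central carbon across that double bond. The chain of five carbon atoms runs C4, C5, the central carbon, C9, C8, and its two ends are the atoms that have to meet. Of the two chlorines, one stands on an inner carbon of the chain, C5, and the other on an end of it, C8. The product `OC1=[CH:9][C@@H:8](Cl)[CH2:4][C+:5]1Cl` holds a new five-membered ring, all of carbon atoms. In it C4 is a ring methylene, C8 is a stereocentre bearing its hydrogen and chlorine, C5 bears its chlorine and the formal positive charge, and C9 shares a double bond with the ring carbon that bears a neutral hydroxyl group. The geometries come from B3LYP-D3(BJ)/def2-SVP; the barriers, electronic energies in the gas phase, count from the reactant at its lowest located minimum. -0.4 kcal/mol: by so much this step's barrier moves from M06-2X/def2-TZVP, 20.8 kcal/mol, to ωB97M-V/def2-TZVP, 20.4 kcal/mol. Of its class 130 steps are computed alike: for them that move has a median of -0.7 kcal/mol, and eight of ten lie between -1.4 kcal/mol and -0.2 kcal/mol: this step lies inside that span. For a next step of this class computed alike: add the class's median to the barrier at M06-2X/def2-TZVP and allow for 0.7 kcal/mol: in eight of ten or more of these steps the sum lay that near the barrier at ωB97M-V/def2-TZVP. This step's own sum, 20.1 kcal/mol, misses its barrier at ωB97M-V/def2-TZVP by 0.3 kcal/mol: within the allowance; taken as it is, the barrier at M06-2X/def2-TZVP misses that at ωB97M-V/def2-TZVP by 0.4 kcal/mol; this step is itself among the 130 steps counted.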